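Bonds first: in `C[C:2](C)=[O+:8][O-:7].FC(F)(F)CCCC[OH:9]>>C[C:2](C)([O:8][OH:7])[O:9]CCCCC(F)(F)F`, C2-O9 forms, O7-H9 forms and O9-H9 breaks. The step drawn here, read from left to right, is an addition of the O-H bond of a single water or alcohol molecule across a carbonyl oxide, computed in the gas phase. Partner A is `C[C:2](C)=[O+:8][O-:7]`, which bears C2, O7 and O8, and partner B is `[OH:9]CCCCC(F)(F)F`, which bears H9 and O9.

What can be read from the drawing alone? C2 carries two methyl groups and a double bond to O8. O8 bears the formal positive charge, and O7, its neighbour, bears the formal negative one. On the other side, O9 carries H9 and a chain of four methylene groups that ends in a trifluoromethyl group. In the product, C2 has four single bonds: two to methyl groups, one to O8 and one to O9. C2-O8 drops to a single bond. The former H9 now stands on O7, at the outer end of the oxygen pair.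

That leaves several things open. Do the attachment at C2 and the passage of H9 to O7 happen in a single passage, or does an intermediate lie between them? What does the saddle point look like? Which partner hands over charge? And, only at the end, how high is the barrier, and where does the step finish?

On the count of stages, the path runs in one stage. Next comes the geometry of the saddle point, which has a single imaginary frequency of 429i cm-1. There the calculation locates 2.00 Å for C2-O9 and 1.43 Å for O7-H9 and 1.09 Å for O9-H9 at the transition state. Those distances need their end points for comparison: the path has O9-H9 at 0.99 Å at the reactant end of the path, and it finishes with C2-O9 at 1.41 Å at the product end of the path and O7-H9 at 0.97 Å. What moves in the imaginary mode? Of the stretching of the three forming and breaking bonds in the imaginary mode, O7-H9 makes up 62%.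

A measure of progress needs a definition. The bond orders are of Wiberg's kind, in the IAO basis and the charges are IAO charges, at B3LYP-D3(BJ)/def2-SVP. How far has each bond come? C2-O9 has made 35% of its change in bond order at the transition state. On the side of the hydrogen, O7-H9 has made 25% of its change in bond order, and O9-H9 has made 22% of its change in bond order. O7-H9 and O9-H9 are about equally far along at the transition state. The drawn double bond needs a look as well: the saddle point holds a C2-O8 bond order of 1.32 at the transition state. Where does that place the saddle point between the two ends? The transition state is early, and the three forming and breaking bonds have made 27% of their change in bond order on average at the transition state.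

Which partner gives electrons? Partner B has given up 0.04 e of charge at the transition state, and partner A has taken up 0.04 e of charge at the transition state. Which charge sits on the attacking oxygen along the way? O9 carries -0.58 e on O9 at the reactant end of the path and -0.48 e on O9 at the transition state.

Now the height, and the question of how much it depends on the method. Here the level is ωB97M-V/def2-TZVP//B3LYP-D3(BJ)/def2-SVP in the gas phase, energies are told in electronic energy and a barrier is measured from the complex of the two partners, save where something else is named. On the geometries optimised at B3LYP-D3(BJ)/def2-SVP, the saddle point's and those of the minima on both sides, the barrier in electronic energy above the complex of the two partners in the gas phase comes to 9.0 kcal/mol at B3LYP-D3(BJ)/def2-SVP, 7.6 kcal/mol at M06-2X/6-31G(d), 9.1 kcal/mol at PBE0-D3(BJ)/def2-TZVP, 11.6 kcal/mol at ωB97X-D/6-311+G(d,p) and 8.8 kcal/mol at ωB97M-V/def2-TZVP. What happens once a medium surrounds the molecules? At B3LYP-D3(BJ)/def2-SVP, in electronic energy, the SMD (solvation model based on density) continuum model of acetonitrile in place of the gas phase raises the barrier, counted from the separated molecules, by 5.0 kcal/mol.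

Where does the step finish? The calculation gives a -29.4 kcal/mol reaction energy between the minima at the two ends of the path, in electronic energy at ωB97M-V/def2-TZVP//B3LYP-D3(BJ)/def2-SVP in the gas phase.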